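I start with the dipole, `COC(=O)C[C:6]#[N+:8][S-:5]`. Its reacting chain runs C6, N8, S5. C6 carries a methylene group, and that methylene carries the methyl ester. N8 in the middle has the formal positive charge. S5 at the far end has the formal negative charge and carries no substituent.

Next comes the alkene, `c1csc([CH:4]=[CH2:1])n1`. C4 bears the thiazole ring, attached through the ring carbon that lies between sulfur and nitrogen. C1 is the bare methylene end, with two hydrogens and nothing else.

Now I count the options. The dipole has two ends and the alkene has two carbons. Each end must bond to one carbon, and that allows two pairings. I name each pairing by where the substituted carbon goes.

One path is substituted carbon at carbon. There C6-C4 forms and S5-C1 forms, giving `COC(=O)C[C:6]1=[N:8][S:5][CH2:1][C@@H:4]1c1nccs1`. The rival path is substituted carbon at sulfur. There C6-C1 forms and S5-C4 forms, giving `COC(=O)C[C:6]1=[N:8][S:5][C@H:4](c2nccs2)[CH2:1]1`. Two bonds form on each path. On both, C4-C1 drops to a single bond. C6-N8 is drawn triple on the left and double on the right. Each product, as drawn, holds a five-membered ring.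

Which pairing would a forecaster pick from the structures alone? The forecaster reasoned that the thiazole ring would conjugate with the double bond. It reasoned that the larger orbital coefficient of the alkene would sit on C1. The forecaster thought that S5 would be the soft end of the dipole and that C6 would be the harder, electrophilic end. It argued that C6 should pair with C1 and that S5 should pair with C4. The forecaster reasoned that the long bonds of sulfur would tolerate a substituent on the partner carbon. It thought that a bond from C6 to C4 would press the thiazole ring against the side chain on C6. The forecaster expected that the path with the substituted carbon at sulfur would have the lower barrier. It guessed a size for the gap as well.

First the convention: unless something else is named, an energy here is an electronic energy at ωB97M-V/def2-TZVP on geometries from B3LYP-D3(BJ)/def2-SVP in the gas phase, and a barrier is counted from the separated molecules. The blind forecast that the substituted carbon at sulfur path would have the lower barrier does not hold: the barrier in electronic energy above the separated molecules at ωB97M-V/def2-TZVP//B3LYP-D3(BJ)/def2-SVP in the gas phase on the substituted carbon at carbon path, 1.7 kcal/mol, is lower than that on the substituted carbon at sulfur path, 6.2 kcal/mol. As to the size of the gap, the blind forecast of 2.5 kcal/mol for the gap by which the substituted carbon at sulfur path would lie below the other, both barriers taken in electronic energy above the separated molecules at ωB97M-V/def2-TZVP//B3LYP-D3(BJ)/def2-SVP in the gas phase, came out 7.0 kcal/mol too large.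

I write down the outcome for the two paths: the substituted carbon at carbon path is favoured over the substituted carbon at sulfur path, of the paths computed. I take the gap itself next: the barrier in electronic energy above the separated molecules at ωB97M-V/def2-TZVP//B3LYP-D3(BJ)/def2-SVP in the gas phase of the substituted carbon at carbon path lies 4.5 kcal/mol below that of the substituted carbon at sulfur path.

Now I walk into the two transition states. I fix the meaning of my measures: the bond orders are of Wiberg's kind, in the IAO basis and the charges are IAO charges, at B3LYP-D3(BJ)/def2-SVP. I place the saddle points on their paths: the transition state is early in both paths.

Next I ask how far the forming bonds have come. The mean share of their change in bond order that the two forming bonds have made at the transition state of the substituted carbon at carbon path, 31%, is larger than that at the transition state of the substituted carbon at sulfur path, 24%. How evenly do they move? The synchronicity at the transition state of the substituted carbon at sulfur path, 0.81, is smaller than that at the transition state of the substituted carbon at carbon path, 0.89.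

Then I look at the atoms of the dipole, one at a time. For C6, the charge on C6 at the transition state of the substituted carbon at sulfur path, 0.10 e, is more negative than that at the transition state of the substituted carbon at carbon path, 0.14 e. For S5, the charge on S5 at the transition state of the substituted carbon at sulfur path, 0.02 e, is more negative than that at the transition state of the substituted carbon at carbon path, 0.06 e.

Now I turn to the two alkene carbons. Here I find a charge of -0.31 e on C1 at the transition state of the substituted carbon at sulfur path and a charge of -0.13 e on C4. Beside those stand a charge of -0.28 e on C1 at the transition state of the substituted carbon at carbon path and a charge of -0.19 e on C4.

Then I go on to the ends of the two paths. The two products are isomers. The reaction energy in electronic energy between the separate, relaxed molecules of the two sides at ωB97M-V/def2-TZVP//B3LYP-D3(BJ)/def2-SVP in the gas phase on the substituted carbon at sulfur path, -53.9 kcal/mol, and that on the substituted carbon at carbon path, -53.7 kcal/mol, are about the same.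

I make one last comparison of the barriers: the barrier in electronic energy above the separated molecules at B3LYP-D3(BJ)/def2-SVP in the gas phase on the substituted carbon at sulfur path, -0.7 kcal/mol, is higher than that on the substituted carbon at carbon path, -3.4 kcal/mol.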